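`FC(F)(F)[C:5]1=[C:2](c2ccc(Cl)cc2)[C@H:7]2CC[C@@H:9]1[C:6]2=[O:1]>>[O+:1]#[C-:6].FC(F)(F)[C:5]1=[CH:9]CC[CH:7]=[C:2]1c1ccc(Cl)cc1`

`Fc1cccc([C:2]2=[C:5](C(F)(F)F)[C@@H:9]3CC[C@H:7]2[C:6]3=[O:1])c1>>[O+:1]#[C-:6].Fc1cccc([C:2]2=[CH:7]CC[CH:9]=[C:5]2C(F)(F)F)c1`

Each of the two reactions drawn here, read from left to right, is a cheletropic loss of carbon monoxide from a cyclic ketone to a diene.

The single change between the two structures lies on the benzene ring attached at C2: the 4-chlorophenyl member carries a chlorine para to that attachment, the 3-fluorophenyl member a fluorine meta to it. All else in the drawings is common to both. Each reactant is a bicyclic ketone with seven carbons in its skeleton. C7 and C9 are the bridgeheads, and three bridges join them: the carbonyl carbon C6, which bears O1; the alkene carbons C2 and C5, joined by a double bond; and a chain of two methylene groups. C2 is bonded to C7, and C5, which bears the trifluoromethyl group, is bonded to C9. In both reactions C7-C6 and C9-C6 break, and C6 leaves with O1 as carbon monoxide. C6-O1, a double bond in the ketone, is drawn as a triple bond in that product. C7-C2 and C5-C9 each rise to a double bond, and C2-C5 drops to a single bond. The changed group is attached to an atom that belongs to neither broken bond: C2 stands next to C7, one end of C7-C6, and the halogen stands further off, on the benzene ring. The second product is a six-membered ring, closed by the two methylene groups, that holds the new diene, with the substituted benzene ring on C2 and the trifluoromethyl group on C5.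

Which barrier is the lower is said only for gaps over 1.0 kcal/mol; the geometries come from the gas phase for both media; the barriers are given in electronic energy, all of them at B3LYP-D3(BJ)/def2-SVP; a barrier means, for both members, the height above the reactant at its lowest located minimum.

The 4-chlorophenyl member comes to a barrier of 36.3 kcal/mol in the gas phase, the 3-fluorophenyl member to one of 35.4 kcal/mol; with 0.9 kcal/mol between the two, the barriers are too close to call.

The barriers in a conductor-like polarizable continuum model of acetonitrile are 37.9 kcal/mol for the 4-chlorophenyl member and 36.8 kcal/mol for the 3-fluorophenyl member, a gap of 1.1 kcal/mol with the 3-fluorophenyl member as the lower.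

Going from the gas phase to the conductor-like model of acetonitrile, the barrier of the 4-chlorophenyl member moves by +1.6 kcal/mol, that of the 3-fluorophenyl member by +1.4 kcal/mol; with its sign, as the 3-fluorophenyl member's barrier less the 4-chlorophenyl member's, the gap reads -0.9 kcal/mol and then -1.1 kcal/mol: a move of 0.2 kcal/mol.

Taking the counted pairs of the class together, 320 pairs of 264 reactions, the sizes of the moves have these medians: 2.0 kcal/mol for a barrier, 0.3 kcal/mol for a gap; for eight of ten gaps the move is 0.6 kcal/mol or less; 131 of the pairs have a gap that is called in the gas phase: in the conductor-like model of acetonitrile the order is kept in 116 of these, turned round in none and too close to call in 15; this pair is one of those counted.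

For a further pair of this class, carry the gap over from the gas phase to the conductor-like model of acetonitrile unchanged and allow 0.6 kcal/mol, which covers eight cases of ten; the barriers themselves move at least twice as far: 2.0 kcal/mol in the median against 0.3 kcal/mol; these numbers leave aside how near the continuum model comes to the truth.

The gap of this pair moves by 0.2 kcal/mol, which lies within the 0.6 kcal/mol that covers eight cases of ten; in the gas phase the two are too close to call; in the conductor-like model of acetonitrile the 3-fluorophenyl member has the lower barrier.

How often such an estimate holds was counted on some computed cases of the class; for further cases it may hold less often.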